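`c1ccc(C(c2ccccc2)[S@H+:9][SiH2-:5])cc1`

Before any energy, I read the drawing the way I would read a scheme from a colleague. The central atom is S9. It carries three things: a carbon that holds two phenyl rings and one hydrogen, the silicon Si5, and the hydrogen H9. As drawn, S9 has a formal plus charge and Si5 a formal minus charge, and Si5 holds two hydrogens of its own. The two phenyl rings sit on the carbon next to S9, and none of their atoms carries a label. Here is the step: `c1ccc(C(c2ccccc2)[S@H+:9][SiH2-:5])cc1>>c1ccc(C(c2ccccc2)[S:9][SiH3:5])cc1`.

The step drawn here, read from left to right, is a shift of a hydrogen from sulfur to silicon in the Lewis adduct of a silylene with a single thiol molecule, the second half of the insertion into the S-H bond, computed in the gas phase.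

Compare the two sides. On the right, H9 has moved across: Si5 now holds three hydrogens, S9 holds none, and both formal charges are gone. That makes two bond changes as drawn: Si5-H9 forms and S9-H9 breaks. The link from S9 to the carbon with the two rings is drawn alike on both sides, and so are the rings. S9 and Si5 are joined in both drawings. The whole job is one hydrogen going from one atom to its neighbour.

Terms come next. Unless something else is named, an energy here is an electronic energy at B3LYP-D3(BJ)/def2-SVP in the gas phase and a barrier is counted from the minimum at the reactant end of the path. By bond order is meant the Wiberg bond order in the IAO basis.

The atom to watch is H9. Take a point near the start of the stretch: how far is H9 from Si5 and from S9, and what does that point cost? Once 7% of the stretch of the path in which the bonds change lies behind, the electronic energy at B3LYP-D3(BJ)/def2-SVP in the gas phase has come to 10.6 kcal/mol above the minimum at the reactant end of the path; Si5-H9 measures 2.24 Å (bond order 0.07), S9-H9 measures 1.37 Å (0.90).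

Si5 and S9 stay the two atoms to keep in view on the way up. Where does the transition state lie? The transition state lies at 57% of the stretch of the path in which the bonds change.

How high is it? The climb comes out as a 14.8 kcal/mol barrier at B3LYP-D3(BJ)/def2-SVP in the gas phase, in electronic energy, above the minimum at the reactant end of the path. Beside it stands an 18.5 kcal/mol barrier at ωB97M-V/def2-TZVP//B3LYP-D3(BJ)/def2-SVP in the gas phase, in electronic energy, above the minimum at the reactant end of the path.

How far have the forming and the breaking bond come at that point? At the transition state the two forming and breaking bonds stand, on average, at 54% of their change in bond order; under 40% counts as early and over 60% as late, so it is central; the per cent of the stretch measures something else, the place on the way.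

Now the two bonds at the top, Si5-H9 and S9-H9, by length and bond order. Once 57% of the stretch of the path in which the bonds change lies behind, the electronic energy at B3LYP-D3(BJ)/def2-SVP in the gas phase has come to 14.8 kcal/mol above the minimum at the reactant end of the path; Si5-H9 measures 1.68 Å (bond order 0.51), S9-H9 measures 1.60 Å (0.46).

The path goes on beyond the point at 57% of that stretch: the energy there is still 59.3 kcal/mol above the minimum at the product end of the path. For the step, the calculation gives a reaction energy of -44.5 kcal/mol at B3LYP-D3(BJ)/def2-SVP in the gas phase, in electronic energy, between the minima at the two ends of the path.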